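`C[S@@:4]([CH2:6][CH3:3])=[N:9]S(=O)(=O)c1ccccc1Cl`

A: Start with S4 as drawn: it carries a methyl group and an ethyl group and is doubly bonded to N9. N9 bears a sulfonyl group, and that sulfonyl group sits on a benzene ring with a chlorine next to the point of attachment. In the ethyl group C6 is the methylene end on sulfur, and C3 is the carbon next to it, which holds H3.

B: And the step itself?

A: The step runs `C[S@@:4]([CH2:6][CH3:3])=[N:9]S(=O)(=O)c1ccccc1Cl>>[CH2:3]=[CH2:6].C[S:4][NH:9]S(=O)(=O)c1ccccc1Cl`. As drawn, from left to right, this step is a syn elimination of a sulfilimine over five centres, the nitrogen taking the beta hydrogen, giving an alkene and a sulfenamide.

B: Which bonds must change to get from left to right?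

A: H3-N9 forms, while H3-C3 and C6-S4 break. C3-C6 rises to a double bond in the alkene on the right, S4-N9 drops to a single bond, and the methyl group stays on S4.

B: What would one expect from these structures alone?

A: The forecaster reasoned that the nitrogen would serve as an internal base for H3 and that the sulfur-carbon bond would be weak. It expected one concerted stage through a single transition state, with no intermediate.

B: And the sequence inside that stage?

A: The forecaster expected H3-C3 to change before H3-N9. It pictured H3 moving off C3 as C3-C6 began to gain double-bond character.

B: Position and height?

A: The forecaster argued that a strong driving force and a good internal base should place the transition state toward the reactant side. The forecaster concluded that it would be central. The forecaster judged the nitrogen a better proton acceptor than the oxygen of a sulfoxide. It expected a barrier somewhat below the sulfoxide case on that account.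

B: On what footing do we count?

A: The level is B3LYP-D3(BJ)/def2-SVP in the gas phase and the energies are given in electronic energy, unless something else is named; a barrier is counted from the minimum at the reactant end of the path. Also, by bond order is meant the Wiberg bond order in the IAO basis.

B: Where do H3 and S4 stand near the reactant end?

A: At 4% of the stretch of the path in which the bonds change the electronic energy at B3LYP-D3(BJ)/def2-SVP in the gas phase is 8.6 kcal/mol above the minimum at the reactant end of the path, with H3-N9 at 1.97 Å (bond order 0.05), H3-C3 at 1.10 Å (0.89), C6-S4 at 1.90 Å (0.88).

B: Where does the transition state lie?

A: The transition state lies at 59% of the stretch of the path in which the bonds change. The blind forecast that the transition state would be central holds: the three forming and breaking bonds have made 46% of their change in bond order at the transition state, on average: by that measure (under 40% early, over 60% late) it is central; where it lies on the way, in per cent of the stretch, is another measure.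

B: How high does it stand?

A: The calculation gives a 33.6 kcal/mol barrier in electronic energy above the minimum at the reactant end of the path at ωB97M-V/def2-TZVP//B3LYP-D3(BJ)/def2-SVP in the gas phase. Beside it stands a 22.0 kcal/mol barrier in electronic energy above the minimum at the reactant end of the path at B3LYP-D3(BJ)/def2-SVP in the gas phase. The blind forecast of 26.0 kcal/mol for the barrier in electronic energy above the minimum at the reactant end of the path at B3LYP-D3(BJ)/def2-SVP in the gas phase came out 4.0 kcal/mol too high.

B: Do the bonds change together or one after the other?

A: The blind forecast that H3-C3 would change before H3-N9 along the path does not hold: along the path H3-C3 and H3-N9 change together. H3-C3 reaches half of its change at 61% of the stretch of the path in which the bonds change, and H3-N9 reaches half of its change at 61% of that stretch. For C6-S4, C6-S4 reaches half of its change at 59% of that stretch. As for the shape of the path, the blind forecast that the path would run in one stage holds: along the path the bonds change in one stage.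

B: Where have H3 and N9 got to at the last point on the stretch?

A: At 97% of the stretch of the path in which the bonds change the electronic energy at B3LYP-D3(BJ)/def2-SVP in the gas phase is 0.7 kcal/mol above the minimum at the reactant end of the path, with H3-N9 at 1.03 Å (bond order 0.82), H3-C3 at 1.97 Å (0.05), C6-S4 at 2.71 Å (0.08). At 97% of that stretch the path is not yet at its end: the energy there lies 8.6 kcal/mol above the minimum at the product end of the path. The step has a reaction energy of -7.9 kcal/mol in electronic energy between the minima at the two ends of the path at B3LYP-D3(BJ)/def2-SVP in the gas phase. The def2-SVP basis is too small for the bonds of oxidised sulfur. On the same geometries the more reliable ωB97M-V/def2-TZVP gives this step a reaction energy of +0.4 kcal/mol.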